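`[H]/N=[CH:1]\C.C=[CH:4][NH2:8]`

The bonds to be made and broken sit on four named atoms, C1, C4, N8 and H1, in `[H]/N=[CH:1]\C.C=[CH:4][NH2:8]>>[H]/N=[C:1](\C)[NH2:8].C=[CH2:4]`. A carbon-hydrogen bond forms, a carbon-nitrogen bond forms, a carbon-hydrogen bond breaks and a carbon-nitrogen bond breaks: this pattern the step shares with the other members of its class, steps that start from two molecules, all from a public data set, all recomputed alike. For the class it counts which bonds change and which of them share an atom, nothing else in the molecules; no member has more than 9 non-hydrogen atoms.

One molecule is ethanimine, a small imine. Its C1 carries a methyl group and H1, and a double bond joins C1 to a nitrogen bearing one hydrogen. The other molecule is vinylamine. Its C4 carries one hydrogen and an amino group whose nitrogen is N8, and a double bond joins C4 to a methylene end. Both molecules are neutral as drawn. H1 and N8 start on different carbons, and the step exchanges them: C1-H1 breaks and C1-N8 forms at the imine carbon, while N8-C4 breaks and H1-C4 forms at the alkene carbon. At the saddle point the reacting atoms form a ring of four atoms: C1, H1, C4 and N8. The products are acetamidine and ethene, in which C1 now bears the amino group with N8 and C4 now bears the former H1 and one further hydrogen.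

The geometries come from B3LYP-D3(BJ)/def2-SVP; the barriers, electronic energies in the gas phase, count from the separated molecules. Between M06-2X/def2-TZVP and ωB97M-V/def2-TZVP this step's barrier moves by +1.4 kcal/mol: from 76.6 kcal/mol to 78.0 kcal/mol. That move has a median of +1.0 kcal/mol in its class (60 steps computed alike) and runs from -0.5 kcal/mol to +1.5 kcal/mol in eight of ten: this step lies inside that span. The class's median move, +1.0 kcal/mol, is smaller than the allowance, so it is the allowance that counts; the barrier at ωB97M-V/def2-TZVP of a next step computed alike is estimated by its barrier at M06-2X/def2-TZVP with the class's median added, give or take 1.5 kcal/mol: the sum lay that near in eight of ten or more of the steps counted. With nothing added this step's barriers at M06-2X/def2-TZVP and at ωB97M-V/def2-TZVP lie 1.4 kcal/mol apart; the sum with the median, 77.6 kcal/mol, is 0.4 kcal/mol off, within the allowance. This step is itself among the 60 steps counted.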